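Take the groups first, as they stand in this reaction: `CO[C:2](=[CH2:7])[O:4][CH2:9][C:5](c1ccccc1F)=[CH2:3]>>CO[C:2]([CH2:7][CH2:3][C:5](c1ccccc1F)=[CH2:9])=[O:4]`. On the left, C2 carries a methoxy group and is doubly bonded to the methylene end C7; C2 is also joined to O4. From O4 the chain runs through the methylene C9 to C5, which carries an ortho-fluorophenyl group and is doubly bonded to the other methylene end, C3. What has to change? C7-C3 forms and O4-C9 breaks. In the same step, C2-O4 and C9-C5 rise to double bonds, while C7-C2 and C5-C3 drop to single bonds. On the right you find the ester group at C2, and C5 now doubly bonded to C9.

As drawn, from left to right, this step is a Claisen-type [3,3]-sigmatropic rearrangement of an allyl vinyl or allyl aryl ether, sulfide or amine.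

At the saddle point the reacting atoms form a ring of six atoms, in a boat shape. You have that saddle point and the minima on both sides as geometries optimised at B3LYP-D3(BJ)/def2-SVP; each of the other levels is a single point on those geometries. So what is open? How high is the barrier at each level, and how far does each value lie from the one at the level of the geometry?

Before any energy, note that energies are given in electronic energy at B3LYP-D3(BJ)/def2-SVP in the gas phase and a barrier is counted from the reactant at its lowest located minimum, unless something else is named. The calculation gives you a 21.2 kcal/mol barrier in electronic energy above the reactant at its lowest located minimum at B3LYP-D3(BJ)/def2-SVP in the gas phase. What do the single points say? One of them comes to a 19.9 kcal/mol barrier in electronic energy above the reactant at its lowest located minimum at B3LYP-D3(BJ)/6-31G(d)//B3LYP-D3(BJ)/def2-SVP in the gas phase. Another arrives at a 20.3 kcal/mol barrier in electronic energy above the reactant at its lowest located minimum at B3LYP-D3(BJ)/def2-TZVP//B3LYP-D3(BJ)/def2-SVP in the gas phase. With a different functional and a different basis set, you read a 27.3 kcal/mol barrier in electronic energy above the reactant at its lowest located minimum at M06-2X/6-311+G(d,p)//B3LYP-D3(BJ)/def2-SVP in the gas phase.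

And the step as a whole? You start from a reaction energy that comes to -35.8 kcal/mol in electronic energy between the reactant and the product, each at its lowest located minimum at B3LYP-D3(BJ)/def2-SVP in the gas phase. The next single point brings a reaction energy that comes to -36.8 kcal/mol in electronic energy between the reactant and the product, each at its lowest located minimum at B3LYP-D3(BJ)/6-31G(d)//B3LYP-D3(BJ)/def2-SVP in the gas phase. Beside it stands a reaction energy that comes to -35.4 kcal/mol in electronic energy between the reactant and the product, each at its lowest located minimum at B3LYP-D3(BJ)/def2-TZVP//B3LYP-D3(BJ)/def2-SVP in the gas phase. The remaining one yields a reaction energy that comes to -34.4 kcal/mol in electronic energy between the reactant and the product, each at its lowest located minimum at M06-2X/6-311+G(d,p)//B3LYP-D3(BJ)/def2-SVP in the gas phase.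

Now go back to the barriers and take the shifts in the same order. To begin, from B3LYP-D3(BJ)/def2-SVP to B3LYP-D3(BJ)/6-31G(d)//B3LYP-D3(BJ)/def2-SVP the barrier, counted from the reactant at its lowest located minimum, falls by 1.3 kcal/mol; both barriers are in electronic energy in the gas phase. Next, from B3LYP-D3(BJ)/def2-SVP to B3LYP-D3(BJ)/def2-TZVP//B3LYP-D3(BJ)/def2-SVP the barrier, counted from the reactant at its lowest located minimum, moves by 0.9 kcal/mol: the two values count as about the same; both barriers are in electronic energy in the gas phase. Finally, from B3LYP-D3(BJ)/def2-SVP to M06-2X/6-311+G(d,p)//B3LYP-D3(BJ)/def2-SVP the barrier, counted from the reactant at its lowest located minimum, rises by 6.1 kcal/mol; both barriers are in electronic energy in the gas phase.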